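Two three-nitrogen chains are drawn, `C/[N:1]=[N+:2](\C)[N-:3]C` and `C/[N:1]=[N+:2](\C)[N-:3]C(=O)OC`, and each meets the same ring alkene, `C1=COCC1`. In both chains N1 carries a methyl group and a double bond to N2. The middle atom N2 carries a methyl group and the formal plus charge, and N3 carries the formal minus charge. On N3 the methyl member has a methyl group, and the methoxycarbonyl member has a methoxycarbonyl group. The varied group sits directly on an atom that gains a bond.

Which bonds must change? The methyl member is drawn as `C/[N:1]=[N+:2](\C)[N-:3]C.C1C[CH:4]=[CH:9]O1>>C[N:1]1[N:2](C)[N:3](C)[C@H:9]2OCC[C@@H:4]12`, and the other member pairs the same atoms. N1-C4 forms and N3-C9 forms, closing a ring of N1, N2, N3, C9 and C4 on the alkene. C4-C9 and N1-N2 each drop to a single bond.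

What should the change on N3 do to the barrier? The forecaster reasoned that the methoxycarbonyl group would pull density out of the nitrogen anion. It reasoned that the empty orbital of the three-nitrogen system would lie lower and that charge transfer from the alkene would grow stronger. The methyl group was thought to leave the dipole rich in electrons and poorly matched to the alkene. The forecaster thought that the hold of the methoxycarbonyl group on the negative charge would offset part of this benefit. The forecaster expected the methoxycarbonyl member to have the lower barrier, and it guessed a size for the gap. The level is ωB97M-V/def2-TZVP//B3LYP-D3(BJ)/def2-SVP in the gas phase, the energies are given in electronic energy and a barrier is counted from the separated molecules, unless something else is named. The blind forecast that the methoxycarbonyl member would have the lower barrier holds: the barrier in electronic energy above the separated molecules at ωB97M-V/def2-TZVP//B3LYP-D3(BJ)/def2-SVP in the gas phase for the methoxycarbonyl member, 9.1 kcal/mol, is lower than that for the methyl member, 23.9 kcal/mol. As for the size of the gap, the blind forecast of 3.0 kcal/mol for the gap by which the methoxycarbonyl member would lie below the other, both barriers taken in electronic energy above the separated molecules at ωB97M-V/def2-TZVP//B3LYP-D3(BJ)/def2-SVP in the gas phase, came out 11.8 kcal/mol too small. Between the two members, the barrier in electronic energy above the separated molecules at ωB97M-V/def2-TZVP//B3LYP-D3(BJ)/def2-SVP in the gas phase of the methoxycarbonyl member lies 14.8 kcal/mol below that of the methyl member.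

How far has each bond come at the transition state? The bond orders are of Wiberg's kind, in the IAO basis, at B3LYP-D3(BJ)/def2-SVP. The transition state is early in both members, and the mean share of their change in bond order that the two forming bonds have made at the transition state of the methyl member, 34%, and that at the transition state of the methoxycarbonyl member, 33%, are about the same.

The varied group stands on N3. The bond to ask about is N3-C9. N3-C9 at the transition state of the methoxycarbonyl member, 2.21 Å, is longer than that bond at the transition state of the methyl member, 2.15 Å. At the other end of the chain, N1-C4 at the transition state of the methyl member, 2.18 Å, is longer than that bond at the transition state of the methoxycarbonyl member, 2.14 Å.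

How do the two bonds compare within each member? At the transition state of the methyl member, N1-C4 and N3-C9 are about equally far along. In the other member, N3-C9 at the transition state of the methoxycarbonyl member, 2.21 Å, is longer than N1-C4, 2.14 Å. On the evenness of the change, the synchronicity at the transition state of the methyl member, 0.99, is larger than that at the transition state of the methoxycarbonyl member, 0.87.

Where does each step end? The methyl member ends in `CN1[C@@H]2CCO[C@@H]2N(C)N1C` and the methoxycarbonyl member in `COC(=O)N1[C@H]2OCC[C@H]2N(C)N1C`. For these two products, the reaction energy in electronic energy between the separate, relaxed molecules of the two sides at ωB97M-V/def2-TZVP//B3LYP-D3(BJ)/def2-SVP in the gas phase for the methyl member, -38.2 kcal/mol, is higher than that for the methoxycarbonyl member, -47.6 kcal/mol.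

A second pair of barriers remains. The barrier in electronic energy above the separated molecules at B3LYP-D3(BJ)/def2-SVP in the gas phase for the methyl member, 18.4 kcal/mol, is higher than that for the methoxycarbonyl member, 1.7 kcal/mol.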